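Look at the groups on the reacting carbons, as drawn: `COc1cccc([C@@H:1]2[CH:5]=[CH:2][CH2:6]2)c1>>COc1cccc(/[CH:1]=[CH:5]/[CH:2]=[CH2:6])c1`. What sits on them? C1 carries a phenyl ring, and that ring has a methoxy group meta to the point where C1 is attached. C1 also carries one hydrogen, and it is a stereocentre as drawn. Next to C1 stands C5, and next to C5 stands C2; each of these two carbons carries one hydrogen and no other group. C6 is a methylene carbon with two hydrogens. So the substituted phenyl ring is the one group on the reacting atoms, and it stands on C1.

The step drawn here, read from left to right, is an electrocyclic ring opening of a cyclobutene.

What does the reactant look like as a whole? It is a four-membered carbocycle with one double bond in it, and the substituted phenyl ring is attached to that carbocycle. Walk round it with me: C1 is bonded to C5, C5 is double-bonded to C2, C2 is bonded to C6, and C6 is bonded to C1, which closes the ring.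

Which bond goes? C1-C6 breaks. One bond breaks, and no new connection between atoms forms. What about the other three bonds of the ring? Their order changes. C1-C5 rises to a double bond. C2-C6 rises to a double bond. C5-C2 drops to a single bond.

What do you have at the end? You have an open chain of four carbons, running C1, C5, C2, C6, with double bonds at both ends of the chain and a single bond in the middle. The substituted phenyl ring stands at the C1 end, and C6 is now a methylene end. The double bond C1-C5 is drawn trans in the product. C1 is a stereocentre in the reactant and has stopped being one in the product. Does any hydrogen move? Count them: each of the four carbons has the same number of hydrogens on both sides of the arrow. The phenyl ring and its methoxy group are drawn alike on both sides.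

At B3LYP-D3(BJ)/def2-SVP in the gas phase: electronic energies, counted from the minimum at the reactant end of the path; a bond's progress is the share made of its change in Wiberg bond order between the path's two ends. 27.3 kcal/mol up to the saddle point, -13.5 kcal/mol from end to end of the path. The saddle point has C1-C6 at 2.15 Å (bond order 0.57). 45%: so far the breaking bond has come at the saddle point; over 210 steps of the class, computed alike, the median is 45%, and the middle eight tenths run from 41% to 49%: this step lies inside that span. Of these steps the half with a reaction energy of -9.5 kcal/mol or under has its saddle points at a median of 46%, the other half at 43%: 3 points apart, the more downhill half the further along, but step by step no tie bears it out (a correlation of +0.08 between reaction energy and progress): in this class the two halves do not part clearly; this step is of the more downhill half. Over 87 classes computed alike the classes' saddle points lie at a median of 27% in the most downhill third of the classes, by their median reaction energies (-107.9 kcal/mol to -31.5 kcal/mol), of 39% in the middle third and of 51% in the third at the uphill end (-9.5 kcal/mol to +39.7 kcal/mol); this step's class, at -9.5 kcal/mol, stands in the last third; for related steps textbooks know this direction, the more downhill the earlier the saddle point, as the Hammond postulate; inside this step's own class, as said, the halves do not show it. Within 4 points of the median of this step's class: there lie eight of ten or more of its steps, and so much a next step of the class has to allow for.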